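`CC(C)[C:2](C(C)C)=[C:4]=O.[CH:3]#[CH:1]>>CC(C)[C:2]1(C(C)C)[C:4](=O)[CH:3]=[CH:1]1`

`O=[C:4]=[C:2](F)F.[CH:3]#[CH:1]>>O=[C:4]1[C:2](F)(F)[CH:1]=[CH:3]1`

As drawn, from left to right, either reaction is a [2+2] cycloaddition of a ketene with an alkyne to a cyclobutenone.

Both reactions use the same partner, acetylene, whose two carbons, each carrying one hydrogen, are labelled C1 and C3. Both ketenes also share the same core: C2 is double-bonded to C4, and C4 is double-bonded to oxygen. Two new bonds form in each reaction, C2-C1 and C4-C3. As drawn, no bond breaks outright. C2-C4 drops to a single bond, and C3-C1, a triple bond in acetylene, is a double bond in the product. The oxygen stays on C4 as a ketone carbonyl.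

The one change lies on C2. The isopropyl member has two isopropyl groups on that carbon, and the fluoro member has two fluorine atoms there. C2 gains a bond in the reaction, so the varied group sits directly on a reacting atom.

Each product is a cyclobutenone, a four-membered carbon ring holding one ketone and one carbon-carbon double bond. In that ring, C2 stands between the carbonyl carbon C4 and the alkene carbon C1, and it carries the two isopropyl groups in the isopropyl member and the two fluorine atoms in the fluoro member.

One set of geometries, from B3LYP-D3(BJ)/def2-SVP, serves both kinds of energy, and the harmonic frequencies come from there too; the level B3LYP-D3(BJ)/def2-SVP and the gas phase hold for every barrier here; both members' barriers are counted from the separated molecules; gaps of 1.0 kcal/mol or less are left uncalled; to get the zero-point-corrected energy, the harmonic vibrations' zero-point energy is added to the electronic energy.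

In electronic energy the calculation gives 25.3 kcal/mol for the isopropyl member and 6.3 kcal/mol for the fluoro member; the gap is 19.0 kcal/mol, and the lower barrier is the fluoro member's.

In the zero-point-corrected energy, the isopropyl member has a barrier of 26.0 kcal/mol and the fluoro member one of 6.8 kcal/mol, a gap of 19.2 kcal/mol with the fluoro member as the lower.

Going from electronic energy to the zero-point-corrected energy, the barrier of the isopropyl member moves by +0.7 kcal/mol, that of the fluoro member by +0.5 kcal/mol; the gap, the fluoro member's barrier less the isopropyl member's, goes from -19.0 kcal/mol to -19.2 kcal/mol: a move of 0.2 kcal/mol.

Among 60 counted pairs that 53 reactions of the class form, the median size of a barrier's move is 0.4 kcal/mol, that of a gap's move 0.2 kcal/mol; 0.4 kcal/mol or less holds for eight of ten gaps; counted over the 50 pairs whose gap is called in electronic energy: the same order in the zero-point-corrected energy in 47, the other order in none, too close to call in 3; this pair is one of those counted.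

Turning to a further pair of the class, take the gap in electronic energy as the estimate of the gap in the zero-point-corrected energy, usually to within 0.4 kcal/mol; the barriers themselves move at least twice as far: 0.4 kcal/mol in the median against 0.2 kcal/mol; how true the harmonic treatment is lies outside these numbers.

Here the gap moves by 0.2 kcal/mol and so lies within the 0.4 kcal/mol that eight of ten keep; the order of the two holds, with the fluoro member the lower in electronic energy as in the zero-point-corrected energy.

How often such an estimate holds was counted on some computed cases of the class; for further cases it may hold less often.

On the same geometries the more reliable ωB97M-V/def2-TZVP gives electronic barriers of 33.6 kcal/mol for the isopropyl member and 11.1 kcal/mol for the fluoro member.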